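`F[C:4]([CH:5]=[CH2:3])=[CH2:9].O=C1C[C:2](=[CH2:8])C(=O)O1>>O=C1C[C@:2]2(C(=O)O1)[CH2:3][CH:5]=[C:4](F)[CH2:9][CH2:8]2`

`C[C:4]([CH:5]=[CH2:3])=[CH2:9].O=C1C[C:2](=[CH2:8])C(=O)O1>>C[C:4]1=[CH:5][CH2:3][C@@:2]2(CC(=O)OC2=O)[CH2:8][CH2:9]1`

Each of the two reactions drawn here, read from left to right, is a Diels-Alder reaction.

The single change between the two drawings is the group on C4 of the diene: the fluoro member has a fluorine atom there, the methyl member a methyl group. The rest is identical. Each diene is an open chain of four carbons, C3, C5, C4 and C9, with the double bonds C3-C5 and C4-C9 joined through the single bond C5-C4. The partner in both members is a cyclic anhydride: a five-membered ring of four carbons and one oxygen, with two carbonyl groups, one ring methylene and the ring carbon C2, which bears a methylene end, C8, through the double bond C2-C8. Two bonds form, C3-C2 and C9-C8, and no bond breaks. C3-C5 drops to a single bond, C4-C9 drops to a single bond, C2-C8 drops to a single bond, and C5-C4 rises to a double bond. C4 takes part in neither new bond; it stands right next to C9, one of the carbons that does. Each product is a six-membered carbon ring of C2, C3, C5, C4, C9 and C8, joined at C2 to the anhydride ring as a spiro centre. The fluoro member's product bears fluorine on C4 of the ring double bond, and the methyl member's product bears the methyl group on that same carbon.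

The energies in both media rest on the geometries optimised in the gas phase; a gap is called only where it is larger than 1.0 kcal/mol; all barriers here are electronic energies from one level, B3LYP-D3(BJ)/def2-SVP; a barrier means, for both members, the height above the separated molecules.

In the gas phase, the fluoro member has a barrier of 10.2 kcal/mol and the methyl member one of 8.1 kcal/mol: the methyl member has the lower one, by 2.1 kcal/mol.

For the fluoro member the barrier in a conductor-like polarizable continuum model of acetonitrile is 8.7 kcal/mol, for the methyl member it is 7.7 kcal/mol: the two lie 1.0 kcal/mol apart, too close to call.

From the gas phase to the conductor-like model of acetonitrile the fluoro member's barrier moves by -1.5 kcal/mol and the methyl member's by -0.4 kcal/mol; the gap between the two, counted as the methyl member's barrier less the fluoro member's, changes from -2.1 kcal/mol to -1.0 kcal/mol, by 1.1 kcal/mol.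

Over 3,459 counted pairs, made of 3,704 reactions of this class, a single barrier moves by a median of 0.8 kcal/mol, the gap of a pair by a median of 0.4 kcal/mol, signs left aside; eight of ten gaps keep within 1.0 kcal/mol; 2,014 of the pairs have a gap that is called in the gas phase: in the conductor-like model of acetonitrile the order is kept in 1,714 of these, turned round in 3 and too close to call in 297; the count holds this pair too.

When a further pair of the class is taken up, the gap in the gas phase carries over to the conductor-like model of acetonitrile as it is, within 1.0 kcal/mol in eight cases of ten; a single barrier is another matter: its median move, 0.8 kcal/mol, is at least twice the gap's, 0.4 kcal/mol; these numbers leave aside how near the continuum model comes to the truth.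

Worked on this pair: a move of 1.1 kcal/mol, beyond the 1.0 kcal/mol that eight of ten keep; the pair's order, called in the gas phase, comes too close to call in the conductor-like model of acetonitrile.

How often such an estimate holds was counted on some computed cases of the class; for further cases it may hold less often.

B3LYP-D3(BJ)/def2-SVP puts the gas-phase barriers too low: on the same geometries ωB97M-V/def2-TZVP gives 17.4 kcal/mol for the fluoro member and 15.7 kcal/mol for the methyl member.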